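The forecaster had the structures in front of it, the bonds that change, the level and the medium of the calculation, and what was asked. It had no number from the calculation: no energy, no length, no charge. That is the position of a chemist at a desk with a pencil.

The reaction as drawn is `c1ccc([N+:8](=[CH2:2])[O-:9])cc1.CS[C:1]#[CH:3]>>CS[C:1]1=[CH:3][CH2:2][N:8](c2ccccc2)[O:9]1`.

As drawn, from left to right, this step is a 1,3-dipolar cycloaddition of a nitrone to an alkyne.

Partner A is `[CH2:2]=[N+:8]([O-:9])c1ccccc1`, which bears C2, N8 and O9, and partner B is `[CH:3]#[C:1]SC`, which bears C1 and C3.

On partner A, C2 is the methylene end, joined to N8, and N8 also carries O9 and a phenyl ring. On partner B, C3 is the terminal alkyne carbon with its hydrogen, and C1 carries the methylthio group. Two bonds form, C2-C3 and O9-C1, and they close a five-membered ring of C1, C3, C2, N8 and O9. C2-N8 drops to a single bond. The triple bond between C1 and C3 becomes a double bond in the ring. The methylthio group stays on C1, and the phenyl ring stays on N8.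

The forecaster reasoned that the methylthio group on C1 would push electron density toward C3. It thought that C3 would then be the nucleophilic end of the alkyne. To the forecaster, C2 should be the electrophilic end of the nitrone and O9 the nucleophilic end. It reasoned that C3 would pair with C2 and C1 with O9. The forecaster concluded that C2-C3 should be noticeably shorter than O9-C1 at the transition state. It thought that a stiff linear alkyne would keep both forming bonds somewhat long. The forecaster argued that the sulfur group should ease the barrier slightly through this polarity match. The forecaster expected a strongly exothermic step because two pi bonds would be swapped for two sigma bonds and a ring. The forecaster concluded that the transition state should come early on the path with long partial bonds.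

So much for the pencil. Now the computed path. The path has a single stage, and its transition state has a single imaginary frequency of 374i cm-1.

Start with the new carbon-carbon contact. The optimised structure has a C2-C3 distance of 2.17 Å at the transition state. The forecast of 2.18 Å for C2-C3 is 0.01 Å longer than the calculated value and counts as a hit.

Then the contact on the oxygen side, where the ring closes through the sulfur-bearing carbon. Here the optimised structure has an O9-C1 distance of 2.34 Å. The forecast of 2.40 Å for O9-C1 is 0.06 Å longer than the calculated value and counts as a hit.

For scale, the product has a C2-C3 distance of 1.50 Å at the product end of the path and an O9-C1 distance of 1.37 Å.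

How far have the bonds come by the transition state? Here by bond order is meant the Wiberg bond order in the IAO basis, by charge the IAO charge, at B3LYP-D3(BJ)/def2-SVP. The two forming bonds stand at a bond order of 0.34 for C2-C3 at the transition state and a bond order of 0.22 for O9-C1. The bonds already there in the partners stand at a bond order of 1.38 for C2-N8, a bond order of 2.45 for C3-C1 and a bond order of 1.24 for N8-O9. Set against the whole journey, C2-C3 stands at 33% of its change in bond order, and O9-C1 stands at 21% of its change in bond order. The two forming bonds have made 27% of their change in bond order on average, with a synchronicity of 0.77 at the transition state. The blind forecast that the transition state would be early holds: this is an early transition state.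

Next, the motion across the top of the pass. C2-C3 makes up 74% of the stretching of the two forming bonds in the imaginary mode, and O9-C1 makes up 26% of the stretching of the two forming bonds in the imaginary mode. Along the path C2-C3 changes before O9-C1.

Charge between the partners comes after that: partner A has given up 0.03 e of charge at the transition state, and partner B has taken up 0.03 e of charge at the transition state. The frontier orbitals of the two molecules can be set side by side as well. The gap from the HOMO of partner A to the LUMO of partner B at B3LYP-D3(BJ)/def2-SVP, 6.0 eV, is larger than the gap from the HOMO of partner B to the LUMO of partner A at B3LYP-D3(BJ)/def2-SVP, 4.6 eV.

That leaves the cost of the step. From here on, what follows is electronic energy at ωB97M-V/def2-TZVP on geometries from B3LYP-D3(BJ)/def2-SVP in the gas phase, with each barrier counted from the separated molecules, wherever nothing else is named. What does it take to bend the two molecules into shape? The electronic distortion energy of partner A at B3LYP-D3(BJ)/def2-SVP in the gas phase, 8.3 kcal/mol, and that of partner B, 9.0 kcal/mol, are about the same. Once bent, the pair meet with an electronic interaction energy of -14.7 kcal/mol between the two distorted partners at the transition state at B3LYP-D3(BJ)/def2-SVP in the gas phase.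

Over the whole step, the calculation has a reaction energy that comes to -54.7 kcal/mol between the separate, relaxed molecules of the two sides, in electronic energy at ωB97M-V/def2-TZVP//B3LYP-D3(BJ)/def2-SVP in the gas phase.

The climb itself comes out as a 2.7 kcal/mol barrier above the separated molecules, in electronic energy at B3LYP-D3(BJ)/def2-SVP in the gas phase. A second figure for that climb is an 8.6 kcal/mol barrier above the separated molecules, in electronic energy at ωB97M-V/def2-TZVP//B3LYP-D3(BJ)/def2-SVP in the gas phase. The blind forecast of 16.0 kcal/mol for the barrier in electronic energy above the separated molecules at ωB97M-V/def2-TZVP//B3LYP-D3(BJ)/def2-SVP in the gas phase lies 7.4 kcal/mol over the calculated value.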